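Let us start with what is on the board. One molecule is `C1CC1[N+:5](=[CH2:9])[O-:1]`: N5 carries a cyclopropyl ring and a formal positive charge, O1 carries a formal negative charge, and C9 is a methylene end double-bonded to N5. The other is `COB(OC)[C:2]#[CH:7]`: a triple bond joins C2 and C7, C2 bears the boron with its two methoxy groups, and C7 bears a hydrogen.

The two ends of that triple bond are the whole fork. One way is `C1CC1[N+:5](=[CH2:9])[O-:1].COB(OC)[C:2]#[CH:7]>>COB(OC)[C:2]1=[CH:7][CH2:9][N:5](C2CC2)[O:1]1`: C9-C7 forms and O1-C2 forms, placing oxygen on the substituted carbon. The other way is `C1CC1[N+:5](=[CH2:9])[O-:1].COB(OC)[C:2]#[CH:7]>>COB(OC)[C:2]1=[CH:7][O:1][N:5](C2CC2)[CH2:9]1`: C9-C2 forms and O1-C7 forms, placing carbon on the substituted carbon. We call these the substituted carbon at oxygen path and the substituted carbon at carbon path. On both, C9-N5 drops to a single bond, C2-C7 drops to a double bond, and a ring of five atoms closes.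

Three questions go on the board. How high is each barrier from the shared starting molecules? Do the two new bonds of a path keep pace at the saddle point? Where does charge sit on the atoms of those bonds?

A word on terms for what comes: by bond order is meant the Wiberg bond order in the IAO basis, by charge the IAO charge, at B3LYP-D3(BJ)/def2-SVP. We look at the saddle points of the two paths, each with the reacting atoms in a ring of five atoms, and the transition state is early in both paths.

For the energies from here on, energies are given in electronic energy at ωB97M-V/def2-TZVP//B3LYP-D3(BJ)/def2-SVP in the gas phase and a barrier is counted from the separated molecules, unless something else is named. How do the two ring products compare? The reaction energy in electronic energy between the separate, relaxed molecules of the two sides at ωB97M-V/def2-TZVP//B3LYP-D3(BJ)/def2-SVP in the gas phase on the substituted carbon at oxygen path, -46.3 kcal/mol, is higher than that on the substituted carbon at carbon path, -48.9 kcal/mol.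

Now the heights from the common zero. Going from the substituted carbon at carbon path to the substituted carbon at oxygen path lowers the barrier in electronic energy above the separated molecules at ωB97M-V/def2-TZVP//B3LYP-D3(BJ)/def2-SVP in the gas phase by 2.1 kcal/mol, from 10.7 kcal/mol to 8.6 kcal/mol. On the verdict, the substituted carbon at oxygen path is favoured over the substituted carbon at carbon path, of the paths computed.

What separates the two saddle points? We begin with the balance of the new bonds. C9-C7 is further along than O1-C2 at the transition state of the substituted carbon at oxygen path. Across the fork, at the transition state of the substituted carbon at carbon path, O1-C7 and C9-C2 are about equally far along. Side by side, the synchronicity at the transition state of the substituted carbon at oxygen path, 0.60, is smaller than that at the transition state of the substituted carbon at carbon path, 0.94.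

What of overall progress, and of the methylene end? The two paths are about the same in the mean share of their change in bond order that the two forming bonds have made and the charge on C9, all at the transition state.

Where does charge sit among O1, C2 and C7? The optimised structure of the one path has O1 with a charge of -0.43 e at the transition state of the substituted carbon at oxygen path, C7 with a charge of -0.21 e and C2 with a charge of -0.12 e. Across the fork, the calculation has O1 with a charge of -0.41 e at the transition state of the substituted carbon at carbon path, C2 with a charge of -0.23 e and C7 with a charge of -0.10 e.

We close the board with the geometry's own numbers: the barrier in electronic energy above the separated molecules at B3LYP-D3(BJ)/def2-SVP in the gas phase on the substituted carbon at carbon path, 6.6 kcal/mol, is higher than that on the substituted carbon at oxygen path, 1.4 kcal/mol.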